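Let us begin at the reactant end of the path, with nothing on the board but the two molecules as drawn: `Cl[C:2]#[N+:9][O-:4].CS(=O)(=O)/[N:5]=[CH:7]/C>>CS(=O)(=O)[N:5]1[C:2](Cl)=[N:9][O:4][C@@H:7]1C`. The step drawn here, read from left to right, is a 1,3-dipolar cycloaddition of a nitrile oxide to an imine.

Take the left-hand molecule. C2 carries the chlorine and is drawn with a triple bond to N9. N9 carries a formal positive charge and a single bond to O4, and O4 carries a formal negative charge. So C2, N9 and O4 stand in a chain, with C2 and O4 as its two ends.

Now the right-hand molecule. N5 carries the sulfonyl group and is drawn with a double bond to C7, and C7 carries a methyl group and one hydrogen. Neither N5 nor C7 bears a formal charge.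

On the right of the arrow, the product carries a five-membered ring and no formal charge. Going round that ring we meet C2, N9, O4, C7 and N5. Two bonds form, C2-N5 and O4-C7, and no bond breaks. N5-C7 drops to a single bond. C2-N9 is drawn as a double bond in the product, and C2 keeps its chlorine. N5 keeps the sulfonyl group. C7 now carries four different groups.

So much we can read off the drawing. What the drawing leaves open is the path itself: where the transition state lies on it, and how high it stands.

Two conventions come with the numbers. Energies are given in electronic energy at B3LYP-D3(BJ)/def2-SVP in the gas phase and a barrier is counted from the complex of the two partners, unless something else is named. Bond orders are Wiberg bond orders in the IAO basis and charges are IAO charges.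

We put our eyes on C2 with N5, and on O4 with C7. 3% of the way along the stretch of the path in which the bonds change, the electronic energy at B3LYP-D3(BJ)/def2-SVP in the gas phase lies 6.6 kcal/mol above the complex of the two partners; C2-N5 measures 2.49 Å (bond order 0.05), O4-C7 measures 2.49 Å (0.08).

Where does the transition state lie? The transition state comes at 34% of the stretch of the path in which the bonds change.

How high does it stand? The calculation gives a barrier that comes to 11.6 kcal/mol above the complex of the two partners, in electronic energy at B3LYP-D3(BJ)/def2-SVP in the gas phase. Beside it stands a barrier that comes to 14.7 kcal/mol above the complex of the two partners, in electronic energy at ωB97M-V/def2-TZVP//B3LYP-D3(BJ)/def2-SVP in the gas phase.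

How far have the two forming bonds come there, in bond order? The two forming bonds have made 26% of their change in bond order at the transition state, on average: by that measure (under 40% early, over 60% late) it is early; where it lies on the way, in per cent of the stretch, is another measure.

Along the path the bonds change in one stage.

Let us keep going along the path, with our eyes still on C2-N5 and O4-C7. 98% of the way along the stretch of the path in which the bonds change, the electronic energy at B3LYP-D3(BJ)/def2-SVP in the gas phase lies 28.7 kcal/mol below the complex of the two partners; C2-N5 measures 1.47 Å (bond order 1.00), O4-C7 measures 1.54 Å (0.85).

The path goes on beyond the point at 98% of that stretch: the energy there is still 7.8 kcal/mol above the minimum at the product end of the path. The calculation finds a reaction energy of -36.5 kcal/mol between the minima at the two ends of the path, in electronic energy at B3LYP-D3(BJ)/def2-SVP in the gas phase.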